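`Br[c:3]1[cH:4][cH:8]o[cH:1]1.O=C/[CH:2]=[CH:9]/Cl`

Student: When somebody quotes "the barrier" of this cycloaddition, which number do they mean?

Tutor: Let us start with the ring of six atoms in which the bonds change: C1, C3, C4 and C8 of the bromofuran `Br[c:3]1[cH:4][cH:8]o[cH:1]1`, and C2 and C9 of the chloro-substituted enal `O=C/[CH:2]=[CH:9]/Cl`. C8-C9 forms and C1-C2 forms, and this closes the ring. Within the furan, C8-C4 drops to a single bond, C3-C1 drops to a single bond, and C4-C3 rises to a double bond. In the enal, C9-C2 drops to a single bond. The product is the oxygen-bridged bicycle `O=C[C@H]1[C@H](Cl)[C@@H]2C=C(Br)[C@H]1O2`, reached through an exo saddle point with the enal s-cis.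

There is one saddle point, then. How high does it stand, and how does the answer depend on the kind of energy we quote? A convention comes before any number: what follows is electronic energy at ωB97M-V/def2-TZVP on geometries from B3LYP-D3(BJ)/def2-SVP in the gas phase wherever nothing else is named, with each barrier counted from the separated molecules.

On that convention the step has a barrier of 19.7 kcal/mol in electronic energy above the separated molecules at ωB97M-V/def2-TZVP//B3LYP-D3(BJ)/def2-SVP in the gas phase. Now we walk through the kinds of energy one at a time. With the vibrational ground level included, going from electronic energy to electronic energy with zero-point energy at B3LYP-D3(BJ)/def2-SVP in the gas phase raises the barrier, counted from the separated molecules, by 1.2 kcal/mol. The thermal terms come next, and going from electronic energy to enthalpy at B3LYP-D3(BJ)/def2-SVP in the gas phase moves the barrier, counted from the separated molecules, by 0.6 kcal/mol, which counts as about the same.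

Then comes the step that students stumble over. The free energy of activation is the difference in Gibbs energy between the transition state and the starting molecules, enthalpy and entropy both counted at a chosen temperature and standard state. For our saddle point, going from electronic energy to free energy (harmonic, 1 atm) at B3LYP-D3(BJ)/def2-SVP in the gas phase raises the barrier, counted from the separated molecules, by 14.5 kcal/mol. What you then quote is a barrier of 34.2 kcal/mol in free energy (harmonic, 1 atm) above the separated molecules at ωB97M-V/def2-TZVP//B3LYP-D3(BJ)/def2-SVP in the gas phase.

Two choices remain inside the free energy. What happens when the low vibrational modes are handled after Grimme? That treatment leads to a barrier of 34.8 kcal/mol in free energy (low modes after Grimme, 1 atm) above the separated molecules at ωB97M-V/def2-TZVP//B3LYP-D3(BJ)/def2-SVP in the gas phase. And what does the standard state do? With harmonic modes the calculation returns a barrier of 32.3 kcal/mol in free energy (harmonic, 1 M) above the separated molecules at ωB97M-V/def2-TZVP//B3LYP-D3(BJ)/def2-SVP in the gas phase. With both choices changed we arrive at a barrier of 32.9 kcal/mol in free energy (low modes after Grimme, 1 M) above the separated molecules at ωB97M-V/def2-TZVP//B3LYP-D3(BJ)/def2-SVP in the gas phase.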